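`O=[C:7]([N:4]=[N+:6]=[N-:3])[c:1]1ccccn1`

C1 is a carbon of a pyridine ring and stands next to the ring nitrogen; it carries C7, the carbonyl carbon, and C7 in turn carries N4, the nitrogen by which an azide group is attached. The step as drawn is `O=[C:7]([N:4]=[N+:6]=[N-:3])[c:1]1ccccn1>>[N:3]#[N:6].O=[C:7]=[N:4][c:1]1ccccn1`. As drawn, from left to right, this step is a Curtius rearrangement. The left side holds one molecule, the acyl azide `[N-:3]=[N+:6]=[N:4][C:7](=O)[c:1]1ccccn1`. Its azide chain runs from N4 through N6, which bears the formal positive charge, to N3, which bears the formal negative charge. The right side holds two molecules: dinitrogen, `[N:3]#[N:6]`, made up of N3 and N6, and the isocyanate `O=[C:7]=[N:4][c:1]1ccccn1`, which holds C1, N4, C7 and the carbonyl oxygen in one chain. One bond is new on the product side: C1-N4 forms, joining the ring carbon to the nitrogen. Two bonds are gone: C1-C7 breaks, which parts the ring from the carbonyl carbon, and N4-N6 breaks, which releases N3 and N6 as a separate molecule. C1 passes from C7 to N4. C7-N4 rises to a double bond, and N6-N3 rises to a triple bond. Neither formal charge stands in the products. All energies are electronic energies in the gas phase; reaction energies are differences between the separate, relaxed molecules of the two sides; the geometries come from B3LYP-D3(BJ)/def2-SVP and stay the same at both levels. From B3LYP-D3(BJ)/def2-SVP to B3LYP-D3(BJ)/def2-TZVP this step's reaction energy goes from -50.2 kcal/mol to -54.9 kcal/mol; the shift is -4.7 kcal/mol. For this class (224 counted steps), the shift has its median at -4.8 kcal/mol; -5.4 kcal/mol to -4.5 kcal/mol holds eight of ten; this step, one of those counted, lies inside that span. For a further step of this class, the class's rule gives its reaction energy at B3LYP-D3(BJ)/def2-TZVP as the one at B3LYP-D3(BJ)/def2-SVP less 4.8 kcal/mol; the margin is 0.6 kcal/mol, that span's farthest reach from its median; the margin is on the shift between the two levels alone, not on how accurate either level is. On this step: -50.2 kcal/mol less 4.8 kcal/mol gives -55.0 kcal/mol; the value computed at B3LYP-D3(BJ)/def2-TZVP is -54.9 kcal/mol, 0.1 kcal/mol away, inside the margin.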